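In `N[c:8]1o[cH:6][c:4](O)[c:5]1N` five atoms make up the ring: one oxygen and four carbons. C8 is bonded to the ring oxygen and to C5, and it bears an amino group. C5 bears the second amino group and is joined to C4, which bears the hydroxyl group. C6 is the one ring carbon with a hydrogen, and it stands between C4 and the ring oxygen. C8 and C6 are thus the two neighbours of the oxygen, and in the reactant they have no bond to each other.

What has to happen on the way to `N[C:8]12O[CH:6]1[C:4](O)=[C:5]2N`? The C8-C6 bond forms. With the oxygen that both carbons already hold, it closes a ring of three atoms, and with C4 and C5 it closes a ring of four carbons. The product is therefore bicyclic, and the two small rings share the new bond. Among the carbons the drawing is rearranged as well. C8-C5 drops to a single bond. C4-C6 drops to a single bond. C4-C5 rises to a double bond. No bond is broken as drawn, and both amino groups and the hydroxyl group stay on their carbons.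

Three questions are open. Does the change go through in a single sweep or with a stop on the way? Where on the path does the transition state lie? How high is it?

On the course of the path, the calculation finds that the path runs in one stage.

To follow the new bond, a measure of bonding between C8 and C6 is needed beside their distance. For this, the bond orders are of Wiberg's kind, in the IAO basis. A convention for the heights is needed too: energies are given in electronic energy at B3LYP-D3(BJ)/def2-SVP in the gas phase, unless something else is named, and a barrier is counted from the minimum at the reactant end of the path.

Where is the top? The calculation finds that the transition state lies at 45% of the stretch of the path in which the bonds change. The thing to look at in the molecule there is the gap between the two carbons next to the oxygen, and the calculation gives that at 45% of the stretch of the path in which the bonds change the electronic energy at B3LYP-D3(BJ)/def2-SVP in the gas phase is 78.4 kcal/mol above the minimum at the reactant end of the path, with C8-C6 at 1.82 Å (bond order 0.50).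

How does that place rank against the course of the bond changes? By the calculation, judged by how far the bond changes have come, the transition state is central.

How high is the climb from the five-membered ring to this point? The path's own top corresponds to a 78.4 kcal/mol barrier in electronic energy above the minimum at the reactant end of the path at B3LYP-D3(BJ)/def2-SVP in the gas phase. A second energy on the same geometries gives a 76.1 kcal/mol barrier in electronic energy above the minimum at the reactant end of the path at ωB97M-V/def2-TZVP//B3LYP-D3(BJ)/def2-SVP in the gas phase.

What remains is the product end of the stretch. There the same two things are worth reading again: the distance between C8 and C6, and the energy. The calculation gives that at 95% of the stretch of the path in which the bonds change the electronic energy at B3LYP-D3(BJ)/def2-SVP in the gas phase is 67.2 kcal/mol above the minimum at the reactant end of the path, with C8-C6 at 1.52 Å (bond order 0.85).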